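Start with what sits on the reacting atoms in `[BH3-:5][NH3+:6].COC(=O)C[N:3]=[CH2:1]>>[BH2:5][NH2:6].COC(=O)C[NH:3][CH3:1]`. On the left, B5 carries three hydrogens, H5 among them, and a formal negative charge. Its neighbour N6 also carries three hydrogens, H6 among them, and a formal positive charge. In the other reactant, C1 is a methylene end, doubly bonded to N3. N3 has no hydrogen of its own; its other neighbour is a methylene carbon, and that carbon is attached to the carbonyl carbon of a methyl ester. The ester takes no part in the bond changes as drawn.

As drawn, from left to right, this step is a transfer of two hydrogens from an amine borane to an imine.

Reading across the arrow, two bonds form, H6-N3 and H5-C1, and two break, H6-N6 and B5-H5. C1-N3 drops to a single bond. The hydrogen from nitrogen ends up on nitrogen, and the hydrogen from boron ends up on carbon. The boron partner leaves as `BN`, and the imine becomes the amine `[CH3:1][NH:3]CC(=O)OC`, with a methyl group on N3 in place of the methylene end.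

What is open is how the two hydrogens travel and what the trip costs. Energies are given in electronic energy at B3LYP-D3(BJ)/def2-SVP in the gas phase, unless something else is named, and a barrier is counted from the complex of the two partners. Bond orders are Wiberg bond orders in the IAO basis.

Look at H6 with N6 and N3, and at H5 with B5 and C1. The point at 4% of the stretch of the path in which the bonds change has an electronic energy at B3LYP-D3(BJ)/def2-SVP in the gas phase of 7.4 kcal/mol above the complex of the two partners, with 1.76 Å for H6-N3 (bond order 0.11), 2.00 Å for H5-C1 (0.07), 1.05 Å for H6-N6 (0.79), 1.23 Å for B5-H5 (0.89).

Where does the transition state lie? The transition state lies at 46% of the stretch of the path in which the bonds change.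

How high does the path climb there? The climb comes out as a barrier in electronic energy above the complex of the two partners at B3LYP-D3(BJ)/def2-SVP in the gas phase that comes to 15.4 kcal/mol. Beside it stands a barrier in electronic energy above the complex of the two partners at ωB97M-V/def2-TZVP//B3LYP-D3(BJ)/def2-SVP in the gas phase that comes to 20.8 kcal/mol.

How far have the bonds come at that point? Judged by how far the bond changes have come at the transition state, 39% on average (under 40% early, over 60% late), the transition state is early; the per cent of the stretch says where it lies on the way, which is another measure.

Do the two bonds at H6 change together or one after the other? Along the path H6-N6 and H6-N3 change together. In figures along the path, H6-N6 reaches half of its change at 51% of the stretch of the path in which the bonds change and H6-N3 reaches half of its change at 52% of that stretch. For the two bonds at H5, B5-H5 reaches half of its change at 48% of that stretch and H5-C1 reaches half of its change at 49% of that stretch.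

Which bond has come further at the transition state, at H6 and at H5? At the transition state, H6-N6 and H6-N3 are about equally far along, and at the transition state, B5-H5 and H5-C1 are about equally far along. The path has a single stage.

Now turn to N3 with the former H6 and C1 with the former H5. The point at 97% of the stretch of the path in which the bonds change has an electronic energy at B3LYP-D3(BJ)/def2-SVP in the gas phase of 16.8 kcal/mol below the complex of the two partners, with 1.02 Å for H6-N3 (bond order 0.86), 1.11 Å for H5-C1 (0.88), 1.92 Å for H6-N6 (0.05), 1.93 Å for B5-H5 (0.06). The point at 97% of that stretch is not the path's end: its energy stands 9.8 kcal/mol above the minimum at the product end of the path. The calculation gives a reaction energy of -26.6 kcal/mol in electronic energy between the minima at the two ends of the path at B3LYP-D3(BJ)/def2-SVP in the gas phase.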